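What does it take to run `C[CH2:6]C.CN[CH:8](C)[CH:5]=O>>CN[CH2:8]C.C[CH:6](C)[CH:5]=O`, and how high is its barrier?

Two bonds have to be made, C8-H6 and C6-C5, and two have to be broken, C6-H6 and C5-C8. A carbon-carbon bond forms, a carbon-hydrogen bond forms, a carbon-carbon bond breaks and a carbon-hydrogen bond breaks: this step and the other members of its class, steps that start from two molecules, taken from a public data set and computed anew, share this pattern of bonds. The sorting looks at the changing bonds and at which of them share an atom, at nothing beyond in the molecules; the members hold up to 10 non-hydrogen atoms.

Start with the two molecules. One partner is propane, a chain of three carbons. C6 is its central carbon, bonded to two methyl groups and two hydrogens, and H6 is one of those hydrogens. The other partner is an amino aldehyde. Its C8 carries a methyl group, a hydrogen, the nitrogen of a methylamino group and the aldehyde carbon C5. C5 bears a doubly bonded oxygen and a hydrogen. In this step the aldehyde carbon C5 passes from C8 to C6, and H6 passes from C6 to C8. At the saddle point the reacting atoms C5, C6, H6 and C8 form a ring of four atoms.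

The product from propane is isobutyraldehyde: C6 now bears C5 through the new C6-C5 bond, beside its two methyl groups and one hydrogen. The product from the amino aldehyde is ethylmethylamine: C8 now bears the former H6 through the new C8-H6 bond, beside its own hydrogen, its methyl group and the nitrogen.

Counted from the separated molecules: electronic energies, gas phase, geometries from B3LYP-D3(BJ)/def2-SVP throughout. At B3LYP-D3(BJ)/def2-SVP this step's barrier is 75.8 kcal/mol, at ωB97M-V/def2-TZVP 85.8 kcal/mol: a move by +10.0 kcal/mol. The class's own record, 86 steps computed alike: a median move of +5.7 kcal/mol, eight of ten from +4.0 kcal/mol to +8.3 kcal/mol: this step lies over the upper end of that span. For a next step computed alike expect the barrier at ωB97M-V/def2-TZVP within 2.6 kcal/mol of its barrier at B3LYP-D3(BJ)/def2-SVP plus the class's median: of the steps counted, eight of ten or more bear that out. This step's own barriers, 75.8 kcal/mol at B3LYP-D3(BJ)/def2-SVP and 85.8 kcal/mol at ωB97M-V/def2-TZVP, differ by 10.0 kcal/mol; once the median is added the distance is 4.3 kcal/mol (the sum: 81.5 kcal/mol): outside the allowance. This step belongs to the 86 steps counted.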